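`C[C:6](=O)[O:3]/[CH:9]=[C:1](/CC#N)[C:8](C)=[O:7]>>C[C:6](=O)[O:7]/[C:8](C)=[C:1](/CC#N)[CH:9]=[O:3]`

`COC(OC)/[C:1](=[CH:9]/[O:3][C:6](C)=O)[C:8](C)=[O:7]>>COC(OC)/[C:1]([CH:9]=[O:3])=[C:8](\C)[O:7][C:6](C)=O`

Each of the two reactions drawn here, read from left to right, is a 1,5-shift of an acyl group between the two oxygens of an enol ester of a 1,3-dicarbonyl compound.

The cyanomethyl member and the dimethoxymethyl member differ in one group, the substituent on C1: a methylene carrying a cyano group in the cyanomethyl member, a carbon carrying one hydrogen and two methoxy groups in the dimethoxymethyl member. Every other atom of the two drawings is common to both. Each reactant has a chain of three carbons, C9, C1 and C8, with a double bond joining C9 and C1. C9 bears one hydrogen and the ester oxygen O3; C8 bears a methyl group and the ketone oxygen O7. C6 is the carbonyl carbon of the acetyl group, bonded to O3. In both reactions the O7-C6 bond forms and the O3-C6 bond breaks, and the acetyl group passes from one oxygen to the other. Within the chain, C9-O3 rises to a double bond, C8-C1 rises to a double bond, O7-C8 drops to a single bond and C1-C9 drops to a single bond. The varied group stands on the central carbon of the chain, which is next to C8 and C9 and two bonds from each reacting oxygen. In each product C9 is an aldehyde carbon doubly bonded to O3, and O7 on C8 carries the acetyl group.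

A gap is called only where it is larger than 1.0 kcal/mol; electronic energy and the gas phase hold for every barrier here; both levels are asked on one set of geometries, optimised at B3LYP-D3(BJ)/def2-SVP; a barrier means, for both members, the height above the reactant at its lowest located minimum.

At M06-2X/def2-TZVP the barrier is 22.6 kcal/mol for the cyanomethyl member and 18.0 kcal/mol for the dimethoxymethyl member: the dimethoxymethyl member has the lower one, by 4.6 kcal/mol.

The cyanomethyl member comes to a barrier of 20.0 kcal/mol at ωB97M-V/def2-TZVP, the dimethoxymethyl member to one of 15.6 kcal/mol; between the two lies a gap of 4.4 kcal/mol, the dimethoxymethyl member being the lower.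

Going from M06-2X/def2-TZVP to ωB97M-V/def2-TZVP, the barrier of the cyanomethyl member moves by -2.6 kcal/mol, that of the dimethoxymethyl member by -2.4 kcal/mol: the gap (the dimethoxymethyl member's barrier less the cyanomethyl member's) goes from -4.6 kcal/mol to -4.4 kcal/mol and so moves by 0.2 kcal/mol.

Taking the counted pairs of the class together, 311 pairs of 235 reactions, a single barrier moves by a median of 2.3 kcal/mol, the gap of a pair by a median of 0.2 kcal/mol, signs left aside; eight of ten gaps keep within 0.4 kcal/mol; 170 of the pairs have a gap that is called at M06-2X/def2-TZVP: at ωB97M-V/def2-TZVP the order is kept in 158 of these, turned round in none and too close to call in 12; this pair is among those counted.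

With a further pair of the class in view, the gap at ωB97M-V/def2-TZVP is estimated as the gap at M06-2X/def2-TZVP, plus or minus 0.4 kcal/mol in eight cases of ten; a barrier by itself moves by 2.3 kcal/mol in the median, at least twice as far as a gap (0.2 kcal/mol); none of these numbers says how accurate either level is.

With 0.2 kcal/mol, the move of this pair's gap lies within the 0.4 kcal/mol that eight of ten keep; the pair's order holds: the dimethoxymethyl member has the lower barrier at M06-2X/def2-TZVP and at ωB97M-V/def2-TZVP.

How often such an estimate holds was counted on some computed cases of the class; for further cases it may hold less often.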